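`CO[C:7]([O:4][CH2:5][C:9](C1CC1)=[CH2:2])=[S:1]>>CO[C:7](=[O:4])[S:1][CH2:2][C:9](C1CC1)=[CH2:5]`

`CO[C:7]([O:4][CH2:5][C:9](c1ccccc1)=[CH2:2])=[S:1]>>CO[C:7](=[O:4])[S:1][CH2:2][C:9](c1ccccc1)=[CH2:5]`

The two reactions drawn here belong to one class: read from left to right, each is a [3,3] rearrangement of an O-allylic thiono compound to the S-allylic thiolo compound, drawn as one step.

The cyclopropyl member and the phenyl member share the same reacting chain. C7 bears a methoxy group, a double bond to S1 and a single bond to O4. O4 is joined to the methylene carbon C5, C5 to C9, and C9 is double-bonded to the methylene end C2. That makes a chain of six atoms from S1 to C2. In both reactions one new bond forms, S1-C2, and one bond breaks, O4-C5. In the drawing, C7-O4 rises to a double bond, S1-C7 drops to a single bond, C5-C9 rises to a double bond and C9-C2 drops to a single bond.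

The one group that differs stands on C9: a three-membered carbon ring in the cyclopropyl member, a benzene ring in the phenyl member. C9 keeps C5, C2 and this group as its neighbours from start to finish. The group therefore sits next to the two carbons where a bond breaks and a bond forms. Each product has S1 between C7 and C2, a carbonyl at C7, and C5 as its methylene end.

No structure is optimised anew for the other kind of energy: geometries and harmonic frequencies are those of B3LYP-D3(BJ)/def2-SVP; every barrier below is computed at B3LYP-D3(BJ)/def2-SVP in the gas phase; which barrier is the lower is said only for gaps over 1.0 kcal/mol; for either member a barrier is the height above the reactant at its lowest located minimum; 298.15 K and 1 atm, ideal gas, are the conditions of the free energies.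

In electronic energy one finds a barrier of 25.6 kcal/mol for the cyclopropyl member and of 23.7 kcal/mol for the phenyl member: the two lie 1.9 kcal/mol apart, and the phenyl member has the lower barrier.

The cyclopropyl member comes to a barrier of 25.3 kcal/mol in free energy, the phenyl member to one of 23.4 kcal/mol; between the two lies a gap of 1.9 kcal/mol, the phenyl member being the lower.

The cyclopropyl member's barrier moves by -0.3 kcal/mol from electronic energy to free energy, the phenyl member's by -0.3 kcal/mol: taken as the phenyl member's barrier less the cyclopropyl member's, the gap is -1.9 kcal/mol before the change and after, the same to the tenth.

Among 143 counted pairs that 121 reactions of the class form, the same change of the kind of energy moves a barrier by 0.8 kcal/mol in the median and a pair's gap by 0.5 kcal/mol, sizes without sign; eight of ten gaps move by 1.1 kcal/mol or less; 79 of the pairs have a gap that is called in electronic energy: in free energy the order is kept in 61 of these, turned round in none and too close to call in 18; this pair is among those counted.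

As for a further pair of this class, take the gap in electronic energy as the estimate of the gap in free energy, usually to within 1.1 kcal/mol; a barrier by itself moves by 0.8 kcal/mol in the median, more than a gap (0.5 kcal/mol) but less than twice as far; these numbers are on the change of the kind of energy alone, not on how true the harmonic treatment is.

Worked on this pair: a move of 0.0 kcal/mol, within the allowance of 1.1 kcal/mol; the phenyl member has the lower barrier in electronic energy and in free energy alike: the order holds.

How often such an estimate holds was counted on some computed cases of the class; for further cases it may hold less often.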